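`[Pd+:3](<-[P:2](C)(C)C)([c:1]1nccc(c1CC=C)C#Cc1ccc(cc1)CCC(O)=O)<-[OH:6][B-:5](O)([c:4]1sccc1)O`

Two aryl groups share this coupling step: the pyridyl ring sits on Pd3 through C1, and the thienyl ring sits on B5 through C4. Here is the step: `[Pd+:3](<-[P:2](C)(C)C)([c:1]1nccc(c1CC=C)C#Cc1ccc(cc1)CCC(O)=O)<-[OH:6][B-:5](O)([c:4]1sccc1)O>>[Pd:3]([c:4]1sccc1)(<-[P:2](C)(C)C)([c:1]1c(CC=C)c(C#Cc2ccc(cc2)CCC(O)=O)ccn1)<-[OH:6][B:5](O)O` Pd3 also carries O6 by a dative arrow, and O6-B5 ties the borate to the metal, with two further hydroxyl groups on B5. C4 already touches Pd3 at the start, though the drawing shows no bond between the two. The change drawn is a transmetalation from boron to palladium. P2 belongs to trimethylphosphine. The origin of both geometries and energies is OrbMol v2, which is a neural network potential.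

The forecaster, given only the drawing, saw a cationic square of ligands around palladium, with the electron-poor pyridyl carbon C1 opposite O6 and the phosphine opposite C4. Boron was tetrahedral, anionic and already tied to the metal, which made the step a short shift inside a ring of palladium, oxygen, boron and carbon, with no ligand to lose. C4 was electron-rich and already in contact with the metal, so the forecaster counted much of the approach as paid for. The main cost was ring strain and stretching C4-B5, with some resistance from the strongly donating phosphine, and a modest barrier seemed likely. The forecaster pictured the thienyl ring tilted and bridging at the transition state, with boron flattening toward trigonal and O6 weakening but still attached. The step looked strongly downhill in the gas phase, as separated charges collapsed into neutral products, though the weak oxygen contact left at the end was thought to offset part of the gain.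

The calculation then gave its answer. Barriers start from the first minimum, in gas-phase electronic energy. The step climbs to a saddle point 10.3 kcal/mol above the start. The path was traced from one initial conformer. The guess of 9.0 kcal/mol for the barrier lay 1.3 kcal/mol too low. The profile also carries a return barrier of 15.1 kcal/mol. The step ends 4.8 kcal/mol below its start. The forecast of -16.0 kcal/mol for the end minus the start ended up 11.2 kcal/mol too low. The potential mimics ωB97M-V/def2-TZVPD.

Now the atoms around the metal. C4 leaves B5 for Pd3. Before the step Pd3-C4 is 2.36 Å, at the transition state 2.13 Å, after the step 2.06 Å. The guess of 2.20 Å for the forming bond at the transition state turned out 0.07 Å too long. C4-B5 goes from 1.65 Å before the step to 2.07 Å in the transition state. The forecast of 1.85 Å for the breaking bond at the saddle point was 0.22 Å too short. Around Pd3, C4 faces P2 and O6 faces C1 at the saddle point. The angle C1-Pd3-C4 moves from 105° through 94° at the transition state to 90°. Before the step B5-O6 is 1.55 Å, at the saddle point 1.47 Å, after the step 1.40 Å. Pd3-C1 runs from 1.97 Å through 1.97 Å at the transition state to 1.96 Å. Pd3-P2 passes from 2.24 Å before the step to 2.29 Å at the saddle point and to 2.33 Å after the step. The remaining steps of the cycle were left out.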